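Start at the reactant end of the path, with the two molecules as drawn: `C[N:4]=[C:2]=[N:10]c1ncco1.C[C:5](=[O:6])[OH:7]>>C/[N:4]=[C:2](/[NH:10]c1ncco1)[O:6][C:5](C)=[O:7]`. As drawn, from left to right, this step is an addition of a carboxylic acid to a carbodiimide over a ring of six, giving the O-acylisourea.

Now read the atoms one by one. C2 is the middle carbon of the carbodiimide. It carries a double bond to N4, which bears the methyl group, and a double bond to N10, which bears the ring. That ring holds five atoms: three carbons, one nitrogen and one oxygen. In the acid, C5 bears a methyl group, a double bond to O6 and a single bond to O7, and O7 holds H7.

The drawing settles which bonds must change. Two bonds form, N10-H7 and C2-O6, and one breaks, O7-H7. Note the oxygens: the atom that joins C2 is O6, and the hydrogen leaves from O7. C5-O7 rises to a double bond, O6-C5 drops to a single bond, and N10-C2 drops to a single bond. So H7 passes from O7 to N10.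

The drawing stops there: it names the ends and gives no heights. Two terms need fixing before any number is trusted. The setting, unless another is named: electronic energy, B3LYP-D3(BJ)/def2-SVP, the gas phase, with a barrier measured from the complex of the two partners. Also, bond orders are Wiberg bond orders in the IAO basis and charges are IAO charges.

How far does H7 stand from N10, and O6 from C2, at the start of the stretch in which the bonds change? At 1% of the stretch of the path in which the bonds change, the electronic energy at B3LYP-D3(BJ)/def2-SVP in the gas phase is 5.5 kcal/mol above the complex of the two partners, with N10-H7 at 1.72 Å (bond order 0.13), C2-O6 at 2.43 Å (0.04), O7-H7 at 1.00 Å (0.71).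

Where on that stretch does the transition state lie? The transition state comes at 54% of the stretch of the path in which the bonds change. The calculation gives the crest as a barrier that comes to 16.9 kcal/mol in electronic energy above the complex of the two partners at B3LYP-D3(BJ)/def2-SVP in the gas phase. Beside it stands a barrier that comes to 19.0 kcal/mol in electronic energy above the complex of the two partners at ωB97M-V/def2-TZVP//B3LYP-D3(BJ)/def2-SVP in the gas phase.

Judged by the bonds themselves, is this transition state early or late? Early or late is judged here by the bond orders: on average the three forming and breaking bonds have come 44% of their way at the transition state (early under 40%, late over 60%), which makes it central; the place on the way, in per cent of the stretch, is a second measure.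

Look at H7 there. Has it gone further toward N10 than it has gone from O7? At the transition state, N10-H7 and O7-H7 are about equally far along. Is that a coincidence of one point, or do N10-H7 and O7-H7 keep pace along the whole path? Along the path N10-H7 and O7-H7 change together. Along the path the bonds change in one stage.

What of the hydrogen's old bond on the far side of the crest? Has O7-H7 truly gone, and has C2-O6 arrived? At 96% of the stretch of the path in which the bonds change, the electronic energy at B3LYP-D3(BJ)/def2-SVP in the gas phase is 0.9 kcal/mol above the complex of the two partners, with N10-H7 at 1.03 Å (bond order 0.76), C2-O6 at 1.45 Å (0.87), O7-H7 at 1.65 Å (0.10). The path goes on beyond the point at 96% of that stretch: the energy there is still 3.8 kcal/mol above the minimum at the product end of the path. Across the path the calculation gives a -2.9 kcal/mol reaction energy in electronic energy between the minima at the two ends of the path at B3LYP-D3(BJ)/def2-SVP in the gas phase.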